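`C=C/[CH:3]=[N+:4](/C)[CH2-:5].COC[C:9]#[CH:8]>>C=C[C@@H:3]1[N:4](C)[CH2:5][C:9](COC)=[CH:8]1`

`C=C/[CH:3]=[N+:4](/C)[CH2-:5].c1ccc([C:9]#[CH:8])nc1>>C=C[C@@H:3]1[N:4](C)[CH2:5][C:9](c2ccccn2)=[CH:8]1`

One class holds both reactions shown: taken from left to right as drawn, either one is a 1,3-dipolar cycloaddition of an azomethine ylide to an alkyne.

Both reactions share one left-hand molecule, the azomethine ylide: C3 carries a vinyl group and is double-bonded to N4, N4 carries a methyl group and the formal plus charge, and C5 is a methylene end with the formal minus charge. The other molecule on the left is a terminal alkyne, with hydrogen on C8 and the varied group on C9. In the methoxymethyl member that group is methoxymethyl; in the 2-pyridyl member it is 2-pyridyl. On the right of each reaction stands one neutral molecule with a ring of five atoms: C3, N4, C5, C9 and C8. It has two bonds that the left-hand side lacks, C3-C8 and C5-C9, both carbon-carbon single bonds. No bond between two atoms is gone entirely. C3-N4 is double on the left and single on the right, and C8-C9 is triple on the left and double on the right. The changed group sits directly on C9, an atom whose bonds change: on an alkyne carbon on the left, on a ring carbon of the C8-C9 double bond on the right. The methoxymethyl member joins C9 through its methylene carbon, the 2-pyridyl member through the ring carbon next to the pyridine nitrogen.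

Either member's reaction energy is a difference between the separate, relaxed molecules of the two sides: right-hand side less left-hand side; only the level changes; the reaction energies stay electronic and in the gas phase; at neither level is a structure relaxed again: reactants and products stand as optimised at B3LYP-D3(BJ)/def2-SVP; two reaction energies within 1.0 kcal/mol of each other are too close to call; otherwise the more negative one is named as the lower.

For the reaction energy at B3LYP-D3(BJ)/def2-SVP the calculation returns -78.4 kcal/mol for the methoxymethyl member and -81.2 kcal/mol for the 2-pyridyl member, so that the 2-pyridyl member lies 2.8 kcal/mol lower.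

The reaction energies at B3LYP-D3(BJ)/def2-TZVP are -71.1 kcal/mol (the methoxymethyl member) and -73.5 kcal/mol (the 2-pyridyl member); the 2-pyridyl member's reaction energy is the lower of the two, by 2.4 kcal/mol.

Run the 2-pyridyl member's reaction forwards and the methoxymethyl member's backwards, on paper: the energy of that exchange is the 2-pyridyl member's reaction energy less the methoxymethyl member's.

Putting B3LYP-D3(BJ)/def2-TZVP in place of B3LYP-D3(BJ)/def2-SVP shifts the methoxymethyl member's reaction energy by +7.3 kcal/mol and the 2-pyridyl member's by +7.7 kcal/mol: the difference goes from -2.8 kcal/mol to -2.4 kcal/mol, a change of 0.4 kcal/mol.

In this class, where 545 pairs of 374 reactions are counted, by size, reaction energies shift by 7.3 kcal/mol in the median and differences change by 0.5 kcal/mol; eight in ten differences change by no more than 0.9 kcal/mol; ranking is possible at B3LYP-D3(BJ)/def2-SVP for 468 pairs: at B3LYP-D3(BJ)/def2-TZVP the ranking comes out the same in 448, opposite in none, too close to call in 20; this pair is part of that count.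

For a pair of the class that was not counted, the difference at B3LYP-D3(BJ)/def2-SVP is kept as the estimate at B3LYP-D3(BJ)/def2-TZVP, with 0.9 kcal/mol either way covering eight cases out of ten; of the 468 ranked pairs the ranking survives in 448; the 0.5 kcal/mol of a difference compares with 7.3 kcal/mol for a reaction energy on its own: at least double; the accuracy of either level is not what these counts test.

This pair's own difference changes by 0.4 kcal/mol between the two settings, within the rule's 0.9 kcal/mol; the ranking is the same both times: the 2-pyridyl member lies lower at B3LYP-D3(BJ)/def2-SVP and at B3LYP-D3(BJ)/def2-TZVP.

How often such an estimate holds was counted on some computed cases of the class; for further cases it may hold less often.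

The reaction energies are better taken from ωB97M-V/def2-TZVP, which on the same geometries gives -83.3 kcal/mol for the methoxymethyl member and -85.7 kcal/mol for the 2-pyridyl member.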